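The ring of atoms in which the bonds change takes shape in this reaction: `Clc1cccc([N:5]=[N+:3]=[N-:2])c1.NC(=O)[CH:6]=[CH2:8]>>NC(=O)[C@H:6]1[N:5](c2cccc(Cl)c2)[N:3]=[N:2][CH2:8]1`.

Which atoms make up that ring? At the saddle point the reacting atoms form a ring of five atoms, and going round it they are N5, N3, N2, C8 and C6. The three nitrogens come from one molecule and the two carbons from the other.

What are the two molecules? The one on the left is an aryl azide: a chain of three nitrogens, N5, N3 and N2, with N5 bonded to a benzene ring. As drawn, N3 carries a formal positive charge and N2 a formal negative charge. The one on the right is acrylamide, an alkene with its double bond between C6 and C8.

As drawn, from left to right, this step is a 1,3-dipolar cycloaddition of an azide to an alkene.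

Which bonds are new? N5-C6 forms, and N2-C8 forms. Each of these new bonds joins one end of the nitrogen chain to one carbon of the alkene.

Which of the old bonds change? C6-C8 drops to a single bond, and N5-N3 drops to a single bond. N2-N3 is drawn as a double bond on both sides of the arrow. No bond breaks: each molecule keeps all its atoms connected, and the two are joined at both ends of the chain.

What does the product look like? It holds a five-membered ring of three nitrogens and two carbons, with a double bond between N2 and N3. The formal charges of the azide are gone from the drawing.

What sits on the reacting atoms? N5 bears the benzene ring, and a chlorine stands on that ring, meta to the carbon bonded to N5. The chlorine is on none of the reacting atoms. N3 and N2 carry no group. C6 bears the carboxamide group and one hydrogen, and in the product it is a stereocentre, drawn with one configuration. C8 is the methylene end of the alkene, with two hydrogens. N5, with its aryl group, thus joins the carbon that holds the amide, and N2 joins the methylene end.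

How far a bond has come means the share that it has made of its change in Wiberg bond order between the path's two ends; energies are electronic, at B3LYP-D3(BJ)/def2-SVP, in the gas phase, counted from the complex of the two partners. The step has a barrier of 16.2 kcal/mol and a reaction energy of -23.8 kcal/mol. The saddle point has N5-C6 at 2.16 Å (bond order 0.31) and N2-C8 at 2.08 Å (bond order 0.40).

The 434 steps of its class, computed alike, have a median of 35% for how far the two forming bonds have come at the saddle point, and eight of ten lie between 26% and 39%; here it is 36% on the mean: this step lies inside that span. Cut in two at their median reaction energy, -21.0 kcal/mol, these steps part so: the more downhill half has its saddle points at a median of 34%, the other half at 37%: in this class the bonds have come less far at the saddle points of the more downhill steps; this step is of the more downhill half. Three classes, computed alike and ordered by their median reaction energies, each with that median and, behind it, the median of how far the bonds have come at its saddle points: 158 steps of the kind a 1,3-dipolar cycloaddition of an azimine to an alkyne: -51.5 kcal/mol, 30%; this step's own class, 434 steps: -21.0 kcal/mol, 35%; 152 steps of the kind a [1,5]-sigmatropic shift of a silyl group around a cyclopentadiene ring: +1.4 kcal/mol, 51%. Eight of ten or more of the steps of this step's class keep within 9 points of its median; allow for as much on a next step of the class; less far the more downhill that next step is.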